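The forecaster's first question on seeing `C1[C@@H]2[C@@H](O2)[C@@H]([C@@H](O)[C@@H]1[OH:1])O.c1c(N2CCCC2)cc[n+:4]([C:6](C(C)C)=O)c1.CC([O-:5])=O>>O1[C@@H]2C[C@H]([C@@H]([C@@H](O)[C@@H]21)O)[O:1][C:6](=O)C(C)C.[OH:5]C(=O)C.c1c(cc[n:4]c1)N1CCCC1` was what sort of step this is. The change drawn is an acyl transfer from an acyl pyridinium ion to an alcohol, with a carboxylate taking the proton. The forecaster saw the structures, the bonds that change, the method and the questions, but no number.

What can be read off the drawing? In the substrate, O1 carries H1. In the isobutyryl pyrrolidinopyridinium, C6 is the carbonyl carbon and is bonded to the ring nitrogen N4. O5 is an oxygen of the acetate. Between the two drawn sides, O1-C6 forms and H1-O5 forms, while C6-N4 breaks and O1-H1 breaks.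

What might set the height of the barrier? The forecaster pictured the reactants as a tightly bound ion pair with the acetate close to the positive ring. It reasoned that the step must begin to neutralise that pair. The forecaster thought C6 strongly electrophilic in the cation. It judged that the pyrrolidine ring would temper this somewhat. The forecaster reasoned that acetate would be a strong base in the gas phase. It thought the hydroxyl would become much more nucleophilic as its proton moved. The forecaster expected the isopropyl group beside C6 to push the barrier up as that carbon pyramidalised. It reasoned that the annihilation of charge should pull the barrier down.

And the lengths at the transition state? The forecaster pictured the alcohol oxygen losing its proton as it added to the carbonyl. It expected the basic acetate to stretch O1-H1 clearly. It expected O1-C6 to be longer than a normal single bond but substantially developed. The forecaster reasoned that the activated acyl cation should draw in the nucleophile early.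

Before any energy can be weighed, the terms have to be fixed: the zero is the minimum at the start of the path, with gas-phase electronic energy; at the start of the path the molecules form a single complex. Structures and energies rest on a neural network potential, OrbMol v2. The potential was built to copy ωB97M-V with def2-TZVPD. Each electronic energy includes a correction from a small network trained on related steps at the potential's target DFT level.

How high is the climb, then? The computation shows an activation barrier of 11.1 kcal/mol. The blind guess of 12.0 kcal/mol for the barrier proved 0.9 kcal/mol too high. What is the balance of the whole step? It comes with a -19.1 kcal/mol reaction energy between the path's two minima, with the products still together as one complex. The barrier is counted from one arrangement and conformer of the partners, and a lower one is not ruled out.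

Which bonds carry what at the transition state? One more definition is needed for that question: GFN2-xTB provided the bond orders, of Wiberg's kind.

Take the bond that breaks on the pyridine side, C6-N4. The reactant has C6-N4 measuring 1.47 Å at the start of the path. The saddle point shows C6-N4 at 1.57 Å at the saddle point and a bond order of 0.76 for C6-N4.

What of the acetate oxygen and the proton? The optimised saddle point has an H1-O5 separation of 1.20 Å at the saddle point and a bond order of 0.43 for H1-O5. The product has an H1-O5 length of 1.02 Å at the product end.

Then the new ester bond, O1-C6. The product shows O1-C6 at 1.35 Å at the path's product end. In the saddle-point structure, a bond order of 0.48 for O1-C6 at the transition state goes with O1-C6 measuring 1.76 Å at the saddle. The guess of 1.70 Å for O1-C6 was 0.06 Å too short.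

One bond remains to be asked about: O1-H1. The reactant has an O1-H1 length of 0.99 Å at the reactant end. The saddle point carries a bond order of 0.40 for O1-H1 at the saddle and an O1-H1 distance of 1.21 Å at the transition state. The forecast of 1.20 Å for O1-H1 was 0.01 Å too short. Electronic energies contain no zero-point energy, while a hydrogen moves in this step. The drawing leaves out a hydrogen bond from the former H1 to N4, present at the end. A hydrogen bond that is not drawn joins a hydroxyl hydrogen of the substrate that stays on its atom to O5 at the start and at the transition state. The drawing leaves out a hydrogen bond from a hydroxyl hydrogen that stays on its atom to O1, present at the end. At the end of this path the pyridine has left the carbon; a shallow tetrahedral adduct on the way is not ruled out at the reference level.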